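`CC[n:2]1[n:6][c:5](-c2ccncc2)[o:7][c:4]1=O`

Start with the drawing. An ethyl group sits on N2, and a pyridyl group sits on C5. C4 carries a carbonyl oxygen and stands between N2 and the ring oxygen O7, while N6 links N2 to C5, so the five ring atoms are N2, N6, C5, O7 and C4. The step as drawn is `CC[n:2]1[n:6][c:5](-c2ccncc2)[o:7][c:4]1=O>>CC[N-:2][N+:6]#[C:5]c1ccncc1.O=[C:4]=[O:7]`.

The step drawn here, read from left to right, is a loss of carbon dioxide from a 1,3,4-oxadiazol-2(3H)-one to a nitrile imine.

What must change? Two bonds break, C5-O7 and N2-C4. C4-O7 rises to a double bond in the carbon dioxide, and C5-N6 goes from the double bond of the ring to the triple bond of the open product.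

What should such a change cost? The forecaster reasoned that neither the pyridyl group nor the ethyl group would activate the ring strongly. It expected the release of carbon dioxide to be favourable. It argued that the cost of creating the dipole and of losing the ring bonding would outweigh that gain. The reaction energy should therefore be uphill, and the barrier should stand above it.

How high is the barrier, then? Energies from here on follow one convention: unless something else is named, an energy here is an electronic energy at ωB97M-V/def2-TZVP on geometries from B3LYP-D3(BJ)/def2-SVP in the gas phase and a barrier is counted from the reactant at its lowest located minimum. The calculation finds a barrier that comes to 62.1 kcal/mol in electronic energy above the reactant at its lowest located minimum at ωB97M-V/def2-TZVP//B3LYP-D3(BJ)/def2-SVP in the gas phase. The blind forecast of 38.0 kcal/mol for the barrier in electronic energy above the reactant at its lowest located minimum at ωB97M-V/def2-TZVP//B3LYP-D3(BJ)/def2-SVP in the gas phase lies 24.1 kcal/mol under the calculated value.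

What happens to that number when the energy changes its kind? Zero-point energy comes in with a barrier that comes to 58.9 kcal/mol in electronic energy with zero-point energy above the reactant at its lowest located minimum at ωB97M-V/def2-TZVP//B3LYP-D3(BJ)/def2-SVP in the gas phase. Enthalpy brings a barrier that comes to 59.5 kcal/mol in enthalpy above the reactant at its lowest located minimum at ωB97M-V/def2-TZVP//B3LYP-D3(BJ)/def2-SVP in the gas phase. The free energy of activation is the free-energy difference between the transition state and the reactant, the quantity from which a rate constant is worked out. Here the step has a barrier that comes to 57.3 kcal/mol in free energy (harmonic, 1 atm) above the reactant at its lowest located minimum at ωB97M-V/def2-TZVP//B3LYP-D3(BJ)/def2-SVP in the gas phase. The low modes enter with a barrier that comes to 58.0 kcal/mol in free energy (low modes after Grimme, 1 atm) above the reactant at its lowest located minimum at ωB97M-V/def2-TZVP//B3LYP-D3(BJ)/def2-SVP in the gas phase.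

And the standard state? Its change brings a barrier that comes to 57.3 kcal/mol in free energy (harmonic, 1 M) above the reactant at its lowest located minimum at ωB97M-V/def2-TZVP//B3LYP-D3(BJ)/def2-SVP in the gas phase. Beside it stands a barrier that comes to 58.0 kcal/mol in free energy (low modes after Grimme, 1 M) above the reactant at its lowest located minimum at ωB97M-V/def2-TZVP//B3LYP-D3(BJ)/def2-SVP in the gas phase.

From which point does the count start? So far the zero has been the reactant at its lowest located minimum. The end of the path offers a zero of its own, and there the step shows a barrier that comes to 62.0 kcal/mol in electronic energy above the minimum at the reactant end of the path at ωB97M-V/def2-TZVP//B3LYP-D3(BJ)/def2-SVP in the gas phase.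

Where does the step lead? The path closes with a 48.7 kcal/mol reaction energy in electronic energy between the minima at the two ends of the path at ωB97M-V/def2-TZVP//B3LYP-D3(BJ)/def2-SVP in the gas phase. The same path carries a 42.3 kcal/mol reaction energy in electronic energy between the minima at the two ends of the path at B3LYP-D3(BJ)/def2-SVP in the gas phase. The separated products come to a 53.6 kcal/mol reaction energy in electronic energy between the separate, relaxed molecules of the two sides at ωB97M-V/def2-TZVP//B3LYP-D3(BJ)/def2-SVP in the gas phase. The blind forecast of 20.0 kcal/mol for the reaction energy in electronic energy between the separate, relaxed molecules of the two sides at ωB97M-V/def2-TZVP//B3LYP-D3(BJ)/def2-SVP in the gas phase lies 33.6 kcal/mol under the calculated value.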